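`C[C:6]1=[C:5](F)[CH2:3][N:4]=[N:9][CH2:8]1>>C[C:6]([C:5](F)=[CH2:3])=[CH2:8].[N:4]#[N:9]`

`C[C:6]1=[C:5](C(F)(F)F)[CH2:3][N:4]=[N:9][CH2:8]1>>C[C:6]([C:5](C(F)(F)F)=[CH2:3])=[CH2:8].[N:4]#[N:9]`

One class holds both reactions shown: taken from left to right as drawn, either one is a retro-Diels-Alder loss of dinitrogen from a 3,6-dihydropyridazine to a diene.

The same skeleton stands in both reactions. On the left-hand side of each is one six-membered ring with two nitrogen atoms side by side. Read round the ring: N4 is bonded to the methylene carbon C3, C3 to C5, C5 by a double bond to C6, C6 to the methylene carbon C8, C8 to N9, and N9 by a double bond to N4. C6 carries a methyl group. On the right-hand side of each stand two molecules: dinitrogen, made of N4 and N9, and an open-chain diene with the carbon sequence C3, C5, C6, C8. The bond changes are the same in both members. C3-N4 and C8-N9 break, and the ring is gone. C3-C5 rises to a double bond, C6-C8 rises to a double bond, and N9-N4 rises to a triple bond, while C5-C6 drops to a single bond. The one group that differs is a fluorine atom in the fluoro member and a trifluoromethyl group in the trifluoromethyl member. On both sides it stands on C5, itself an atom of C3-C5 and C5-C6, and next to C3, which carries the breaking bond C3-N4.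

A difference of 1.0 kcal/mol or less is too close to call; above that, the lower reaction energy is the more negative or less positive one; for both members the reaction energy is taken between the separate, relaxed molecules of the two sides, right-hand side less left-hand side; the four numbers rest on the structures optimised at B3LYP-D3(BJ)/def2-SVP; the four reaction energies are electronic energies, computed for the gas phase.

For the reaction energy at M06-2X/def2-TZVP the calculation returns -39.9 kcal/mol for the fluoro member and -37.0 kcal/mol for the trifluoromethyl member: a difference of 2.9 kcal/mol, and the fluoro member lies lower.

Taken at ωB97M-V/def2-TZVP, the reaction energy is -38.9 kcal/mol in the fluoro member's case and -35.5 kcal/mol in the trifluoromethyl member's; the difference comes to 3.4 kcal/mol, and the lower value belongs to the fluoro member.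

Subtracting the fluoro member's reaction energy from the trifluoromethyl member's gives the energy of a formal exchange: the trifluoromethyl member's reaction forwards, the fluoro member's backwards.

The shifts from M06-2X/def2-TZVP to ωB97M-V/def2-TZVP are +1.0 kcal/mol (the fluoro member) and +1.5 kcal/mol (the trifluoromethyl member): the difference goes from +2.9 kcal/mol to +3.4 kcal/mol, a change of 0.5 kcal/mol.

For 315 pairs from 253 reactions of the class, a pair's difference changes by a median of 0.3 kcal/mol, against 1.2 kcal/mol for a reaction energy alone, both as sizes; in eight pairs out of ten the change is 0.6 kcal/mol or less; a lower member is named at M06-2X/def2-TZVP in 227 pairs; at ωB97M-V/def2-TZVP that member stays lower in 211, gives way in none, and the call is too close in 16; that count includes this pair.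

If the pair is a new one of this class, no correction is applied: the difference at M06-2X/def2-TZVP is taken over at ωB97M-V/def2-TZVP, and eight times out of ten that misses by 0.6 kcal/mol or less; the lower member stays the lower in 211 of 227 pairs that can be ranked; one reaction energy alone shifts by 1.2 kcal/mol in the median, at least double the 0.3 kcal/mol of a difference; what is measured is the change of level, not the error of either level.

This pair's own difference changes by 0.5 kcal/mol between the two settings, within the rule's 0.6 kcal/mol; the ranking is the same both times: the fluoro member lies lower at M06-2X/def2-TZVP and at ωB97M-V/def2-TZVP.

How often such an estimate holds was counted on some computed cases of the class; for further cases it may hold less often.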